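`C[C:5](=O)/[C:3](N)=[N:2]\[H]`

Around C3 the reactant is easily read. C3 bears an amino group, is double-bonded to N2, and is joined by a single bond to C5. N2 carries one hydrogen, H2, and no other substituent. C5 is the carbonyl carbon of an acetyl group, so it bears a methyl group and a doubly bonded oxygen and has no hydrogen of its own. The reaction as drawn is `C[C:5](=O)/[C:3](N)=[N:2]\[H]>>C[CH:5]=O.N[C:3]#[N:2]`. Its products are the aldehyde `C[CH:5]=O` and `[N:2]#[C:3]N`. C5-H2 forms, N2-H2 breaks, C3-C5 breaks, and C3-N2 rises to a triple bond. The reacting atoms C5, C3, N2 and H2 form a ring of four atoms at the transition state.

From these structures the forecaster reasoned that a four-centre shift of H2 would be strongly disfavoured. It expected H2 to pass in a cramped bridge with poor overlap while C3-C5 was still partly intact. The forecaster concluded that the barrier would have to pay for this arrangement. For the sequence, the forecaster expected C3-C5 to change before C5-H2. It reasoned that C5 would need anionic acyl-like character before it could accept H2. N2 should keep H2 until the cyano group was largely formed. The forecaster judged that the transition state would be late, with the hydrogen transfer completing the process. The forecaster assumed that transfer and cleavage would share one saddle, so that the path should run in one continuous stage.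

The path itself can now be followed. The level is B3LYP-D3(BJ)/def2-SVP in the gas phase and the energies are given in electronic energy, unless something else is named; a barrier is counted from the minimum at the reactant end of the path. The bond orders are of Wiberg's kind, in the IAO basis and the charges are IAO charges. For the bonds C5-H2, N2-H2 and C3-C5, the calculation finds that 25% into the stretch of the path in which the bonds change, the electronic energy at B3LYP-D3(BJ)/def2-SVP in the gas phase stands at 88.0 kcal/mol above the minimum at the reactant end of the path; C5-H2 is 1.31 Å long (bond order 0.48), N2-H2 is 1.54 Å long (0.37), C3-C5 is 1.57 Å long (0.81).

Where does the transition state lie? The transition state comes at 31% of the stretch of the path in which the bonds change. For this saddle point, the calculation gives a barrier of 94.8 kcal/mol in electronic energy above the minimum at the reactant end of the path at ωB97M-V/def2-TZVP//B3LYP-D3(BJ)/def2-SVP in the gas phase. Beside it stands a barrier of 90.1 kcal/mol in electronic energy above the minimum at the reactant end of the path at B3LYP-D3(BJ)/def2-SVP in the gas phase. The blind forecast of 61.0 kcal/mol for the barrier in electronic energy above the minimum at the reactant end of the path at B3LYP-D3(BJ)/def2-SVP in the gas phase came out 29.1 kcal/mol too low. Turning to the position of the saddle point, the blind forecast that the transition state would be late does not hold: judged by how far the bond changes have come at the transition state, 55% on average (under 40% early, over 60% late), the transition state is central; the per cent of the stretch says where it lies on the way, which is another measure.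

Do the bonds change together or one after the other? The blind forecast that C3-C5 would change before C5-H2 along the path does not hold: along the path C3-C5 lags behind C5-H2. Along the path C3-C5 lags behind N2-H2. For the heavy-atom bond, C3-C5 reaches half of its change at 52% of the stretch of the path in which the bonds change.

The same three bonds appear again at a second point, where 78% into the stretch of the path in which the bonds change, the electronic energy at B3LYP-D3(BJ)/def2-SVP in the gas phase stands at 59.1 kcal/mol above the minimum at the reactant end of the path; C5-H2 is 1.11 Å long (bond order 0.88), N2-H2 is 2.04 Å long (0.01), C3-C5 is 1.97 Å long (0.23). At 78% of that stretch the path is not yet at its end: the energy there lies 41.3 kcal/mol above the minimum at the product end of the path. The step has a 17.8 kcal/mol reaction energy in electronic energy between the minima at the two ends of the path at B3LYP-D3(BJ)/def2-SVP in the gas phase.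

How many stages does the path have? The blind forecast that the path would run in one stage holds: the path runs in one stage.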